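What does the transition state of `FC(F)[CH2:8][OH:6].Fc1cc(F)cc([N:3]=[CH2:2])c1>>FC(F)[CH:8]=[O:6].Fc1cc(F)cc([NH:3][CH3:2])c1` look like, and how high is its barrier?

The forecaster pictured a cyclic transfer: H8 would move as a hydride from C8 to C2, and H6 would move as a proton from O6 to N3. The forecaster assumed that the two migrating hydrogens would carry the whole charge reorganisation without any metal, and it expected that to cost energy. The forecaster argued that the substituents would pull in opposite directions. It reasoned that the difluoromethyl group would make C8 a reluctant hydride donor, which should raise the barrier. It thought that the ring fluorines would make C2 a better hydride acceptor and N3 a poorer proton acceptor.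

The forecaster then turned to the lengths. It reasoned that a hydride passing between two carbons would involve longer bonds, so H8-C8 should be stretched a good way. It reasoned that the proton would run over shorter distances between oxygen and nitrogen, so O6-H6 should be stretched to a smaller extent. Both hydrogens should stand roughly midway. The forecaster reasoned that the reaction should be close to thermoneutral, so the transition state should be central.

Now let us go through the calculation patiently, one question at a time. As drawn, from left to right, this step is an uncatalysed transfer of two hydrogens from an alcohol to an imine. Partner A is `[OH:6][CH2:8]C(F)F`, which bears H8, H6, O6 and C8, and partner B is `[CH2:2]=[N:3]c1cc(F)cc(F)c1`, which bears C2 and N3.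

Read the drawing once more. C8 carries O6, H8 and the difluoromethyl group, the double bond joins C2 to N3, and N3 carries a ring with two fluorines. As drawn, H8-C2 and H6-N3 form, H8-C8 and O6-H6 break, C8-O6 rises to a double bond and C2-N3 drops to a single bond.

Take the two breaking bonds at their starting point, where the calculation has H8-C8 at 1.11 Å at the reactant end of the path and O6-H6 at 0.99 Å. For the carbon side, the optimised structure has H8-C8 at 1.27 Å at the transition state. The forecast of 1.35 Å for H8-C8 is 0.08 Å longer than the calculated value and counts as a hit. On the oxygen side, the same structure has O6-H6 at 1.41 Å. The forecast of 1.15 Å for O6-H6 is 0.26 Å shorter than the calculated value. The two incoming hydrogens complete the geometry, with H8-C2 at 1.54 Å and H6-N3 at 1.12 Å. Those bonds then settle at H8-C2 at 1.10 Å at the product end of the path and H6-N3 at 1.01 Å.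

Now to your second question, the height of the climb. The setting, unless another is named: electronic energy, ωB97M-V/def2-TZVP//B3LYP-D3(BJ)/def2-SVP, the gas phase, with a barrier measured from the separated molecules. Begin with what it costs to distort the two partners: the 67.3 kcal/mol of electronic energy to distort partner A, the 6.9 kcal/mol of electronic energy to distort partner B and the electronic interaction energy of -58.2 kcal/mol between them add up to the barrier of 16.0 kcal/mol in electronic energy above the separated molecules at B3LYP-D3(BJ)/def2-SVP in the gas phase. The answer to your question on height is a 28.2 kcal/mol barrier at ωB97M-V/def2-TZVP//B3LYP-D3(BJ)/def2-SVP in the gas phase, in electronic energy, above the separated molecules. The blind forecast of 30.0 kcal/mol for the barrier in electronic energy above the separated molecules at ωB97M-V/def2-TZVP//B3LYP-D3(BJ)/def2-SVP in the gas phase lies 1.8 kcal/mol over the calculated value and counts as a hit.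

The frontier orbitals come next: the gap from the HOMO of partner B to the LUMO of partner A at B3LYP-D3(BJ)/def2-SVP, 8.2 eV, is larger than the gap from the HOMO of partner A to the LUMO of partner B at B3LYP-D3(BJ)/def2-SVP, 6.3 eV. Before any talk of charge and bond order, a word on their meaning: the charges are IAO charges and the bond orders are of Wiberg's kind, in the IAO basis, at B3LYP-D3(BJ)/def2-SVP. As for the charge, partner A has taken up 0.04 e of charge at the transition state, and partner B has given up 0.04 e of charge at the transition state.

Last, how far has each bond come? Look first at the hydrogens leaving partner A: the bond order of O6-H6 at the transition state, 0.26, is smaller than that of H8-C8, 0.59. Then look at the hydrogens arriving on partner B: the bond order of H8-C2 at the transition state, 0.33, is smaller than that of H6-N3, 0.63. Between the heavy atoms the calculation has C8-O6 with a bond order of 1.30 at the transition state and C2-N3 with a bond order of 1.41. In terms of progress, H8-C8 has made 37% of its change in bond order, and O6-H6 has made 66% of its change in bond order. On the receiving side, H8-C2 has made 34% of its change in bond order, and H6-N3 has made 65% of its change in bond order. Against the forecast that both hydrogens would stand roughly midway, H6 is past midway and H8 falls short of it. Over all four, on average the four forming and breaking bonds stand at 51% of their change in bond order. The blind forecast that the transition state would be central holds: the saddle point is central.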